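In `[O:6]([C@@H:3]([CH2:7]SCc1n2c(cc(cc2)C)nc1)CO)[C:9](C)=[O:2]>>[O:6]=[C:9]([OH:2])C.Cc1ccn2c(cnc2c1)CS/[CH:7]=[CH:3]/CO`, C3 carries the acetate oxygen O6 and a hydroxymethyl group, and the neighbouring carbon C7 carries H7, a second hydrogen and the sulfur atom. That sulfur is joined through a methylene group to the fused ring system. The acetate carbon C9 bears a methyl group and the carbonyl oxygen O2, so one acetate group holds both the oxygen bonded to C3 and the oxygen that gains H7.

This is a loss of acetic acid from an acetate.

Two drawn bonds break, O6-C3 and C7-H7, and one forms, O2-H7. In the products, C3-C7 becomes a double bond, C9-O2 drops to a single bond and C9-O6 turns into a double bond. The acetate unit appears as acetic acid, and the sulfur-bearing chain appears as an alkene. C3 is drawn as a stereocentre in the reactant and as an alkene carbon in the product.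

How far apart are O6 and C3 in the transition structure? Where does H7 stand between C7 and O2? What do the bond orders say about the two carbon-oxygen bonds at C9 and about C3-C7?

The two bonds that break show O6-C3 at 1.45 Å at the start of the path and C7-H7 at 1.09 Å at the reactant end of the path. And the saddle point? The bonds that change as drawn have lengths of 1.30 Å for O2-H7 and 2.04 Å for O6-C3 and 1.32 Å for C7-H7 in the transition state. The acid has O2-H7 at 0.98 Å at the product end of the path.

Throughout, Wiberg bond orders come from GFN2-xTB. The same three bonds carry an O2-H7 bond order of 0.37 at the saddle point, an O6-C3 bond order of 0.29 and a C7-H7 bond order of 0.45. Around C9, the two carbon-oxygen bonds have a C9-O2 bond order of 1.39 and a C9-O6 bond order of 1.49. The carbons C3 and C7 share a C3-C7 bond order of 1.38.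

How high does this structure lie, and where do the products stand?

Values are gas-phase electronic energy, counted from the path's first minimum. The source of the energies and geometries is OrbMol v2, a neural network potential. The potential was built to copy ωB97M-V with def2-TZVPD. A small network trained on similar steps at the potential's target DFT level corrected each electronic energy. This step has a barrier of 45.6 kcal/mol. For its two sides, the computation returns an energy of reaction of 6.2 kcal/mol from the first minimum to the last, the products staying together as one complex. The barrier is that of a single starting conformer. Zero-point energy is left out of the electronic energies, and a hydrogen moves in this step. A hydrogen bond that is not drawn joins the former H7 to a hydroxyl oxygen at the end. The drawing leaves out a hydrogen bond from a hydroxyl hydrogen to O2, present at the start. A hydrogen bond that is not drawn joins a hydroxyl hydrogen to O6 at the end.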